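`C[n:9]1[n:2][n:8][c:4](-c2ccc(-c3cccc(Cl)c3)cc2)[n:7]1`

Trust nothing that is not drawn, and begin with what is. The reactant is a five-membered ring of one carbon and four nitrogens. A methyl group sits on N9, whose ring neighbours are N2 and N7. An aryl group sits on C4, whose ring neighbours are N7 and N8: a phenyl ring that carries a chlorophenyl group. The step as drawn is `C[n:9]1[n:2][n:8][c:4](-c2ccc(-c3cccc(Cl)c3)cc2)[n:7]1>>C[N-:9][N+:7]#[C:4]c1ccc(-c2cccc(Cl)c2)cc1.[N:2]#[N:8]`. The step drawn here, read from left to right, is a loss of dinitrogen from a 2,5-disubstituted tetrazole to a nitrile imine.

Two bonds break: C4-N8 and N9-N2. N2 and N8 leave as dinitrogen. On the other product N9 keeps its methyl group and carries a formal negative charge, while N7 carries a formal positive charge and stands in a triple bond to C4.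

What could be foreseen from these structures alone? The forecaster reasoned that the barrier would pay for forcing the ring toward two separating fragments. It reasoned that the aryl group on C4 should lower the barrier somewhat by conjugating with the developing triple bond. The forecaster reasoned that a nitrogen-nitrogen single bond would be weaker than a carbon-nitrogen bond, so N9-N2 should stretch first and C4-N8 should follow. Both bonds were expected to break in one stage through one transition state. The forecaster judged that the ring would have to open before dinitrogen could be released; it concluded that the transition state would sit in the middle of the path.

Now the calculation, and first its conventions: unless something else is named, an energy here is an electronic energy at B3LYP-D3(BJ)/def2-SVP in the gas phase, and a barrier is counted from the minimum at the reactant end of the path. By bond order is meant the Wiberg bond order in the IAO basis, by charge the IAO charge.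

What has become of C4-N8 and N9-N2 on the climb? At 50% of the stretch of the path in which the bonds change the electronic energy at B3LYP-D3(BJ)/def2-SVP in the gas phase is 43.6 kcal/mol above the minimum at the reactant end of the path, with C4-N8 at 1.75 Å (bond order 0.61), N9-N2 at 2.12 Å (0.38).

Where exactly is the transition state? The transition state lies at 55% of the stretch of the path in which the bonds change. As to its position, the blind forecast that the transition state would be central does not hold: judged by how far the bond changes have come, the transition state is late.

How high is that point? The calculation gives a barrier of 44.1 kcal/mol in electronic energy above the minimum at the reactant end of the path at B3LYP-D3(BJ)/def2-SVP in the gas phase. Beside it stands a barrier of 52.1 kcal/mol in electronic energy above the minimum at the reactant end of the path at ωB97M-V/def2-TZVP//B3LYP-D3(BJ)/def2-SVP in the gas phase. The blind forecast of 40.0 kcal/mol for the barrier in electronic energy above the minimum at the reactant end of the path at B3LYP-D3(BJ)/def2-SVP in the gas phase was 4.1 kcal/mol too low.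

For the sequence of the two cleavages, the blind forecast that N9-N2 would change before C4-N8 along the path has the numbers leaning in its favour: they put N9-N2 ahead, though not by enough on every measure for a firm call. And the shape of the path? The forecast that the path would run in one stage holds: along the path the bonds change in one stage.

Beyond the transition state, what is left of C4-N8 and N9-N2? At 75% of the stretch of the path in which the bonds change the electronic energy at B3LYP-D3(BJ)/def2-SVP in the gas phase is 38.7 kcal/mol above the minimum at the reactant end of the path, with C4-N8 at 2.16 Å (bond order 0.19), N9-N2 at 2.35 Å (0.15). At 75% of that stretch the path is not yet at its end: the energy there lies 13.1 kcal/mol above the minimum at the product end of the path. Over the whole step the calculation finds a reaction energy of 25.6 kcal/mol in electronic energy between the minima at the two ends of the path at B3LYP-D3(BJ)/def2-SVP in the gas phase.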